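Consider the rearrangement `O=[C:8]([N:7](O)O)[CH2:4][OH:5]>>O=[C:8]([OH:5])[CH2:4][N:7](O)O`. How high is the barrier of this step, and what is its reaction energy? The convention for the answer is this: unless something else is named, an energy here is an electronic energy at ωB97M-V/def2-TZVP on geometries from B3LYP-D3(BJ)/def2-SVP in the gas phase, and a barrier is counted from the minimum at the reactant end of the path.

In the reactant the carbonyl carbon C8 carries the nitrogen N7 and the methylene carbon C4, and C4 carries the hydroxyl oxygen O5. In the product O5 sits on C8 and N7 sits on C4, so the two groups have changed places across the bond that joins C4 and C8. Two bonds break, N7-C8 and C4-O5, and two bonds form, C4-N7 and C8-O5. The reacting atoms form a ring of four atoms at the transition state.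

What does this ring look like at the saddle point? The optimised structure has C4-N7 at 2.04 Å and C8-O5 at 2.08 Å and C4-O5 at 1.76 Å and N7-C8 at 2.33 Å at the transition state. How far has each bond come there? For what follows, the bond orders are of Wiberg's kind, in the IAO basis and the charges are IAO charges, at B3LYP-D3(BJ)/def2-SVP. Among the breaking bonds, the bond order of C4-O5 at the transition state, 0.51, is larger than that of N7-C8, 0.10. Among the forming bonds, the bond order of C4-N7 at the transition state, 0.37, is larger than that of C8-O5, 0.22. Which bond opens the sequence? In the calculation, along the path N7-C8 changes before C4-N7, and along the path N7-C8 changes before C4-O5. Does the exchange pass through an intermediate? The path has a single stage.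

What does the exchange cost? The computed climb comes out as a barrier of 99.2 kcal/mol in electronic energy above the minimum at the reactant end of the path at ωB97M-V/def2-TZVP//B3LYP-D3(BJ)/def2-SVP in the gas phase.

In short: a barrier of 99.2 kcal/mol in electronic energy above the minimum at the reactant end of the path at ωB97M-V/def2-TZVP//B3LYP-D3(BJ)/def2-SVP in the gas phase; a reaction energy of -15.5 kcal/mol in electronic energy between the minima at the two ends of the path at ωB97M-V/def2-TZVP//B3LYP-D3(BJ)/def2-SVP in the gas phase.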